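`FC(F)(F)[CH2:6]\[CH:3]=[CH:8]/[CH:7]=[CH:9]\[CH:11]=[CH:2]\F`

Groups at the reacting atoms, read straight off the drawing: a trifluoromethyl group on C6 and a fluorine on C2, in `FC(F)(F)[CH2:6]\[CH:3]=[CH:8]/[CH:7]=[CH:9]\[CH:11]=[CH:2]\F>>FC(F)(F)\[CH:6]=[CH:3]/[CH:8]=[CH:7]\[CH:9]=[CH:11]/[CH2:2]F`. As drawn, from left to right, this step is a [1,7]-sigmatropic hydrogen shift.

Note to self, start with the reactant, `F/[CH:2]=[CH:11]/[CH:9]=[CH:7]\[CH:8]=[CH:3]/[CH2:6]C(F)(F)F`. Its backbone runs C6, C3, C8, C7, C9, C11, C2: seven carbons in an open chain, with the trifluoromethyl carbon as an eighth carbon on the C6 end. C6 is the one saturated carbon of the backbone. It carries the trifluoromethyl group, H6 and a second hydrogen, and its remaining bond goes to C3. The three double bonds as drawn are C3-C8, C7-C9 and C11-C2, joined by the single bonds C8-C7 and C9-C11, so the backbone holds a conjugated triene. C3, C8, C7, C9 and C11 each carry one hydrogen. At the other end, C2 carries the fluorine and one hydrogen.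

Now the changes. H6-C6 breaks and H6-C2 forms, so one hydrogen changes ends of the backbone. C6-C3 rises to a double bond. C8-C7 rises to a double bond. C9-C11 rises to a double bond. C3-C8 drops to a single bond, C7-C9 drops to a single bond, and C11-C2 drops to a single bond. No carbon-carbon bond forms or breaks, and the fluorine and the trifluoromethyl group stay on their carbons, so reactant and product are isomers, both open chains.

The product is `F[CH2:2]\[CH:11]=[CH:9]/[CH:7]=[CH:8]\[CH:3]=[CH:6]/C(F)(F)F`: C2 now bears the fluorine and two hydrogens, the former H6 among them, and C6 now bears the trifluoromethyl group and one hydrogen.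

Both barriers count from the reactant at its lowest located minimum, at B3LYP-D3(BJ)/def2-SVP in the gas phase, with geometries and harmonic frequencies of that level; in this class one molecule passes through the saddle point. Vibrations keep half a quantum each even at absolute zero: the zero-point energy; its change on the way to the saddle point goes into the barrier. This reaction's barrier: 29.9 kcal/mol in electronic energy, 27.0 kcal/mol with zero-point energy; the correction is -2.9 kcal/mol. 333 reactions of the class are counted: their median correction is -2.6 kcal/mol, and four of five run from -3.0 kcal/mol to -2.2 kcal/mol. What to try on a further reaction of the class: take off 2.6 kcal/mol, allow a margin of 0.4 kcal/mol; at least four cases in five stayed inside that. What the median correction gives here, 27.3 kcal/mol, misses the computed 27.0 kcal/mol by 0.3 kcal/mol: inside the margin.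

How often such an estimate holds was counted on some computed cases of the class; for further cases it may hold less often.

B3LYP-D3(BJ)/def2-SVP puts this step's electronic barrier too low: on the same geometries ωB97M-V/def2-TZVP gives 37.5 kcal/mol.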